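Which bonds have to be made and broken in `O=[C:7]=[CH:4]/[CH:8]=[C:9](/OC(F)(F)F)[CH:5]=[CH2:1]>>O=[C:7]1[CH2:1][CH:5]=[C:9](OC(F)(F)F)[CH:8]=[CH:4]1`?

The step drawn here, read from left to right, is a six-electron ring closure of a dienylketene to a cyclohexa-2,4-dienone.

One bond forms, C7-C1, and no pair of atoms joined on the left comes apart on the right. Along the carbon skeleton, the drawn bonds shift between double and single. C7-C4 drops to a single bond, C8-C9 drops to a single bond, and C5-C1 drops to a single bond. C4-C8 rises to a double bond, and C9-C5 rises to a double bond.

The molecule on the left is an open chain of six carbons, running from C7 through C4, C8, C9 and C5 to C1. One end is the ketene carbon C7, which bears the oxygen and no hydrogen; the other is the methylene carbon C1, which bears two hydrogens. The trifluoromethoxy group stands on C9, joined through its oxygen, and C4, C8 and C5 bear one hydrogen each. With C7 joined to C1, the two ends of the chain meet, so a ring of six carbons closes. No atom enters or leaves, and both sides have the same formula. The molecule on the right is a six-membered ring ketone, with C7 as its carbonyl carbon and C1 as its methylene carbon.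

Everything here is at B3LYP-D3(BJ)/def2-SVP in the gas phase, the geometries and harmonic frequencies too; for both reaction energies the reactant side's energy is taken off the product side's: a difference between the reactant and the product, each at its lowest located minimum; throughout this class one molecule becomes another. In electronic energy the reaction energy is -24.1 kcal/mol, with zero-point energy -22.2 kcal/mol: this step's correction comes to +1.9 kcal/mol. Every vibration keeps some energy even at absolute zero, its zero-point energy; no molecule is gained or lost here, so the correction reflects stiffer or softer vibrations, not more or fewer of them. Across all classes, over 14,077 computed steps in which one molecule becomes another (none larger than 26 non-hydrogen atoms), around a median of 0.0 kcal/mol, four in five of the corrections lie from -0.9 kcal/mol to +1.8 kcal/mol; a step of an unknown class can go by its electronic reaction energy alone, give or take 1.8 kcal/mol. The 127 steps counted for this class have their median correction at +1.8 kcal/mol, and four in five of the corrections lie between +1.6 kcal/mol and +2.3 kcal/mol; this step's own correction lies inside that range. The reaction energy with zero-point energy of a further step of this class is estimated by its electronic reaction energy plus 1.8 kcal/mol, the margin being 0.5 kcal/mol, that range's farthest reach from its median; it is the correction's spread that the margin measures: how accurate the reaction energy is at this level is another matter. Here the rule by the count of molecules leaves -24.1 kcal/mol as it stands, and the calculation gives -22.2 kcal/mol: a gap of 1.9 kcal/mol, outside that rule's margin of 1.8 kcal/mol. The class's rule on this step: -24.1 kcal/mol plus 1.8 kcal/mol gives -22.3 kcal/mol, 0.1 kcal/mol from the computed -22.2 kcal/mol, inside the class's margin of 0.5 kcal/mol; the nearer estimate is the class's.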